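Let me read the two molecules as drawn. The azide is `CC[N:3]=[N+:9]=[N-:7]`. An ethyl group sits on N3. N9 stands in the middle of the chain, and N7 stands at its end with nothing attached. The alkyne is `Fc1cccc([C:2]#[CH:1])c1`. A meta-fluorophenyl ring sits on C2, and C1 carries only a hydrogen. So each molecule has one substituted end and one bare end.

Two new bonds must form, and a five-membered ring closes. There are two ways to pair the ends, and I take them in turn. One way is `CC[N:3]=[N+:9]=[N-:7].Fc1cccc([C:2]#[CH:1])c1>>CC[n:3]1[n:9][n:7][c:2](-c2cccc(F)c2)[cH:1]1`. Here N3-C1 forms and N7-C2 forms. It gives `CC[n:3]1[cH:1][c:2](-c2cccc(F)c2)[n:7][n:9]1`, with the aryl ring on C2 next to N7, and C1 between C2 and N3. I call this the substituted carbon at terminal nitrogen path. The other way is `CC[N:3]=[N+:9]=[N-:7].Fc1cccc([C:2]#[CH:1])c1>>CC[n:3]1[n:9][n:7][cH:1][c:2]1-c1cccc(F)c1`. Here N3-C2 forms and N7-C1 forms. It gives `CCn1nncc1-c1cccc(F)c1`, with the ethyl group and the aryl ring on neighbouring ring atoms. This is the substituted carbon at substituted nitrogen path.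

The forecaster mistook N7 for the nucleophilic end, which in an azide is the substituted nitrogen, here N3. It thought that the aryl ring would polarize the triple bond and leave C1 as the better electrophilic site. The forecaster judged that this matching would favour the pairing of N7 with C1. The forecaster expected that the same pairing would put the ethyl group and the aryl ring side by side at some price. It reasoned that the other pairing would leave the aryl ring beside a bare nitrogen. The forecaster judged that the two effects would nearly cancel. The forecaster expected that the two barriers would come out about the same, with a slight edge for the substituted carbon at terminal nitrogen path.

What follows is electronic energy at ωB97M-V/def2-TZVP on geometries from B3LYP-D3(BJ)/def2-SVP in the gas phase, with each barrier counted from the separated molecules, wherever nothing else is named. The blind forecast that the two barriers would come out about the same does not hold: the barrier in electronic energy above the separated molecules at ωB97M-V/def2-TZVP//B3LYP-D3(BJ)/def2-SVP in the gas phase on the substituted carbon at substituted nitrogen path, 18.0 kcal/mol, is lower than that on the substituted carbon at terminal nitrogen path, 19.8 kcal/mol. On the size of the separation, the blind forecast of 0.6 kcal/mol for the gap between the two barriers in electronic energy above the separated molecules at ωB97M-V/def2-TZVP//B3LYP-D3(BJ)/def2-SVP in the gas phase came out 1.2 kcal/mol too small.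

Now I commit to the saddle points. By bond order is meant the Wiberg bond order in the IAO basis, by charge the IAO charge, at B3LYP-D3(BJ)/def2-SVP. In each one the reacting atoms form a ring of five atoms. I take the pairing of C2 with N7 and compare its two forming bonds. N7-C2 at the transition state of the substituted carbon at terminal nitrogen path, 2.29 Å, is longer than N3-C1, 2.13 Å. How far has each bond come? At the transition state of the substituted carbon at terminal nitrogen path, N3-C1 and N7-C2 are about equally far along.

I turn to the pairing of C2 with N3 and ask the same two things. N3-C2 at the transition state of the substituted carbon at substituted nitrogen path, 2.23 Å, is longer than N7-C1, 2.13 Å. N7-C1 and N3-C2 are about equally far along at the transition state of the substituted carbon at substituted nitrogen path. Where do these saddle points sit on their paths? The transition state is early in both paths.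

Time to settle the fork. The substituted carbon at substituted nitrogen path is favoured over the substituted carbon at terminal nitrogen path, of the paths computed. The barrier in electronic energy above the separated molecules at ωB97M-V/def2-TZVP//B3LYP-D3(BJ)/def2-SVP in the gas phase of the substituted carbon at terminal nitrogen path lies 1.8 kcal/mol above that of the substituted carbon at substituted nitrogen path.

What sets the two saddle points apart? I begin with the azide. At its two ends, the two paths are about the same in the charge on N3 and the charge on N7, all at the transition state. The alkyne carbons are where I look next. One saddle point shows a charge of -0.19 e on C1 at the transition state of the substituted carbon at terminal nitrogen path and a charge of -0.06 e on C2. Across the fork stand a charge of -0.02 e on C2 at the transition state of the substituted carbon at substituted nitrogen path and a charge of -0.21 e on C1.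

Then I go on to the closed rings. The reaction energy in electronic energy between the separate, relaxed molecules of the two sides at ωB97M-V/def2-TZVP//B3LYP-D3(BJ)/def2-SVP in the gas phase on the substituted carbon at substituted nitrogen path, -74.6 kcal/mol, is higher than that on the substituted carbon at terminal nitrogen path, -76.5 kcal/mol.

One more pair of barriers remains. The barrier in electronic energy above the separated molecules at B3LYP-D3(BJ)/def2-SVP in the gas phase on the substituted carbon at substituted nitrogen path, 12.5 kcal/mol, is lower than that on the substituted carbon at terminal nitrogen path, 14.5 kcal/mol.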